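`c1coc([S@@:8]([CH2:6][CH:7]=[CH2:3])=[O:9])n1`

The new bond C3-O9 has to form and C6-S8 has to break in the reaction as drawn: `c1coc([S@@:8]([CH2:6][CH:7]=[CH2:3])=[O:9])n1>>c1coc([S:8][O:9][CH2:3][CH:7]=[CH2:6])n1`. As drawn, from left to right, this step is a [2,3]-sigmatropic rearrangement of an allylic sulfoxide or selenoxide (the Mislow-Evans type). The reactant, `[CH2:3]=[CH:7][CH2:6][S@@:8](=[O:9])c1ncco1`, is a neutral sulfoxide with three groups on sulfur. S8 carries O9 through a drawn double bond, the allyl chain through C6, and an oxazole ring through the ring carbon that lies between the ring oxygen and the ring nitrogen. That ring has five atoms as drawn and carries no other substituent: its two remaining carbons each bear one hydrogen. The drawing also gives S8 a defined configuration. The allyl chain runs from the methylene carbon C6 through C7, which bears one hydrogen, to the terminal methylene carbon C3, and the carbon-carbon double bond of the reactant lies between C7 and C3. O9 is attached to S8 alone. Five atoms take part in the change: S8, O9, C3, C7 and C6. At the saddle point these reacting atoms form a ring of five atoms. Besides the bond that forms and the bond that breaks, three bonds change as drawn: C7-C6 rises to a double bond, C3-C7 drops to a single bond, and S8-O9 drops to a single bond. What is new in the product, `[CH2:6]=[CH:7][CH2:3][O:9][S:8]c1ncco1`, a sulfenate ester, is the attachment of the allyl chain to oxygen through C3. C6 is now the terminal methylene carbon of the double bond, and S8 bears O9 and the oxazole ring. Counted from the reactant at its lowest located minimum: electronic energies, gas phase, geometries from B3LYP-D3(BJ)/def2-SVP throughout. From M06-2X/def2-TZVP to ωB97M-V/def2-TZVP this step's barrier goes from 21.9 kcal/mol to 22.6 kcal/mol: by +0.7 kcal/mol. Of its class 114 steps are computed alike: for them that move has a median of +0.5 kcal/mol, and eight of ten lie between -0.2 kcal/mol and +1.0 kcal/mol: this step lies inside that span. Between M06-2X/def2-TZVP and ωB97M-V/def2-TZVP the class's median move is small, +0.5 kcal/mol: on a next step of this class computed alike it is the allowance that counts: 0.7 kcal/mol around the barrier at M06-2X/def2-TZVP with the median added, as in eight of ten or more of these steps. On this step itself 21.9 kcal/mol with the median added gives 22.4 kcal/mol, 0.2 kcal/mol from the 22.6 kcal/mol at ωB97M-V/def2-TZVP: within that allowance; taken as it is, the barrier at M06-2X/def2-TZVP misses that at ωB97M-V/def2-TZVP by 0.7 kcal/mol; this step is itself among the 114 steps counted.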